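Which bonds have to be made and broken, and between which labelled atoms, in `[CH:3]#[N+:2][NH-:6].FC(F)(F)[C:9]#[N:4]>>FC(F)(F)[c:9]1[nH:6][n:2][cH:3][n:4]1`?

As drawn, from left to right, this step is a 1,3-dipolar cycloaddition of a nitrile imine to a nitrile.

Two bonds have to be made, C3-N4 and N6-C9, and no pair of bonded atoms comes apart altogether. C3-N2 and N4-C9 are triple bonds on the left and double bonds on the right, each joining the same two atoms on both sides. One molecule on the left is the nitrile imine, a chain of three heavy atoms: C3, with one hydrogen, then N2, with a formal positive charge, then N6, with one hydrogen and a formal negative charge. The other is a nitrile, with N4 at its end and a trifluoromethyl group on C9. On the right stands one neutral molecule, a triazole, whose ring of five atoms runs C9, N6, N2, C3, N4 and back to C9. N2 and N4 carry no substituent there.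

The geometries come from B3LYP-D3(BJ)/def2-SVP and stay the same at both levels; each reaction energy is taken between the separate, relaxed molecules of the two sides; all energies are electronic energies in the gas phase.

From B3LYP-D3(BJ)/def2-SVP to B3LYP-D3(BJ)/def2-TZVP this step's reaction energy goes from -90.4 kcal/mol to -82.7 kcal/mol; that is a shift of +7.7 kcal/mol.

Among the 63 steps counted for this class, shifts run from +8.1 kcal/mol to +10.5 kcal/mol in eight cases of ten, with a median of +9.2 kcal/mol; among those counted, this step lies under that span.

On a further step of the class, the reaction energy at B3LYP-D3(BJ)/def2-TZVP is estimated as the one at B3LYP-D3(BJ)/def2-SVP plus 9.2 kcal/mol, allowing 1.3 kcal/mol, as far as that span reaches from the median; that margin is on the change of level alone.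

Applied to this step, the rule turns -90.4 kcal/mol into -81.2 kcal/mol (plus 9.2 kcal/mol); the calculation at B3LYP-D3(BJ)/def2-TZVP has -82.7 kcal/mol; the two values lie 1.5 kcal/mol apart, outside the margin.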